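`O=C(O)[CH2:3][N:5]([C:2]([c:1]1ccc(Cl)cc1Cl)=[O:4])[CH2:6]c1cccc(Br)c1`

Start with the groups around the amide bond. C2 carries the carbonyl oxygen O4 and, through C1, a benzene ring with chlorine at its ortho and para positions. N5 carries C3, a methylene bearing a carboxylic acid, and C6, a benzylic methylene leading to a benzene ring with bromine at its meta position. Here is the whole molecule: `O=C(O)[CH2:3][N:5]([C:2]([c:1]1ccc(Cl)cc1Cl)=[O:4])[CH2:6]c1cccc(Br)c1`.

No bond forms or breaks: this is a rotation about the carbon-nitrogen bond of a tertiary amide. The bond to watch is C2-N5, with O4 and C1 on the carbon end and C3 and C6 on the nitrogen end. The acid arm and the bromobenzyl arm both hang from N5, and the chlorinated ring hangs from C2, with its ortho chlorine beside the C1 attachment point.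

The neural network potential OrbMol v2 gave energies and geometries alike. The drawing leaves several things open. Which methylene sits on the side of O4 at the start, and where does it end up? How far round do the torsions go at the top of the path? Does N5 keep its shape during the turn? What happens to the bonds at C2? Does the chlorinated ring stay still while the amide turns?

Take the arms first. C6 and C3 trade places: C6 is on the side of O4 before the turn, C3 after the turn. Now follow the angles through the three points. The torsion angle O4-C2-N5-C3 is about 165° before the turn, 85° at the saddle point and about 0° after the turn. The dihedral angle O4-C2-N5-C6 goes from about 0° before the turn to -87° at the saddle point and to about 180° after the turn. Next comes the nitrogen. The total of the bond angles around N5 is 359° before the turn, about 360° at the saddle point and 360° after the turn. Then read the bonds at C2, starting with the moving bond itself. C2-N5 reads 1.42 Å at the saddle point, against 1.36 Å before the turn and 1.36 Å after the turn. C2-O4 goes from 1.22 Å before the turn to 1.20 Å at the saddle point and to 1.22 Å after the turn. C2-C1 goes from 1.50 Å before the turn to 1.51 Å at the saddle point and to 1.50 Å after the turn. The aryl group joins the motion too. C2-C1 turns as well on the way.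

The potential learned to reproduce ωB97M-V/def2-TZVPD energies and forces. With the shapes in hand, turn to the energies of this path. The scale is gas-phase electronic energy, and a barrier counts from the starting form. The molecule passes over a saddle point 23.0 kcal/mol above the start. Only one starting conformer was followed. The end lies at 0.6 kcal/mol against the start, which counts as level. A last note on the path itself. Only one of the two ways over the top was computed.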